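How high is the barrier when this four-membered ring opens, and how far does that number differ from one level of theory to another?

Let us begin with the drawing, because it tells us a good deal: `C[C:2]1(C)[C:8](=O)[CH:6]=[C:5]1c1ccco1>>C[C:2](C)=[C:5](c1ccco1)[CH:6]=[C:8]=O`. On the left, the ring is made of C2, C8, C6 and C5. C2 carries two methyl groups and is bonded to C8, the carbonyl carbon. C5 carries the furan ring, and C6, which bears one hydrogen, links C5 to C8. The furan ring stays whole on both sides of the arrow, and the two methyl groups stay on C2.

Now compare the two sides, bond by bond. C8-C2 breaks, so the ring opens between the carbonyl carbon and the carbon with the two methyl groups. C5-C2 rises to a double bond. C6-C5 drops to a single bond. C8-C6 rises to a double bond, and C8 keeps its oxygen. As drawn, from left to right, this step is an electrocyclic ring opening of a cyclobutenone to a vinylketene.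

That leaves two questions open. How high is the saddle point of this step at each level, and how large is the difference between the levels?

We need a convention for the energies. The level is B3LYP-D3(BJ)/def2-SVP in the gas phase and the energies are given in electronic energy, unless something else is named; a barrier is counted from the reactant at its lowest located minimum. The saddle point and the minima on both sides were optimised at B3LYP-D3(BJ)/def2-SVP, and every other level in this answer is a single point on those geometries. We start with the level of the optimisation, where the ring opening has a barrier of 28.5 kcal/mol in electronic energy above the reactant at its lowest located minimum at B3LYP-D3(BJ)/def2-SVP in the gas phase.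

Next come the single points: two basis sets with one functional, then a different functional. The ring opening has a barrier of 31.9 kcal/mol in electronic energy above the reactant at its lowest located minimum at M06-2X/6-31G(d)//B3LYP-D3(BJ)/def2-SVP in the gas phase. With the second basis set, the same step has a barrier of 31.3 kcal/mol in electronic energy above the reactant at its lowest located minimum at M06-2X/6-311+G(d,p)//B3LYP-D3(BJ)/def2-SVP in the gas phase. With the different functional, the step has a barrier of 32.0 kcal/mol in electronic energy above the reactant at its lowest located minimum at ωB97M-V/def2-TZVP//B3LYP-D3(BJ)/def2-SVP in the gas phase.

Now look at the two ends of the step, the closed ring and the open chain. For the level of the optimisation, the calculation finds a 2.6 kcal/mol reaction energy in electronic energy between the separate, relaxed molecules of the two sides at B3LYP-D3(BJ)/def2-SVP in the gas phase. The single points, in the same sequence, give a 4.2 kcal/mol reaction energy in electronic energy between the separate, relaxed molecules of the two sides at M06-2X/6-31G(d)//B3LYP-D3(BJ)/def2-SVP in the gas phase. The next one gives a 3.1 kcal/mol reaction energy in electronic energy between the separate, relaxed molecules of the two sides at M06-2X/6-311+G(d,p)//B3LYP-D3(BJ)/def2-SVP in the gas phase. The last one gives a 4.6 kcal/mol reaction energy in electronic energy between the separate, relaxed molecules of the two sides at ωB97M-V/def2-TZVP//B3LYP-D3(BJ)/def2-SVP in the gas phase.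

Finally, we can answer your second question directly: how large is each difference from the barrier at the level of the optimisation? Take the levels in the same sequence again. In electronic energy in the gas phase, the change from B3LYP-D3(BJ)/def2-SVP to M06-2X/6-31G(d)//B3LYP-D3(BJ)/def2-SVP raises the barrier, counted from the reactant at its lowest located minimum, by 3.4 kcal/mol. For the second basis set, in electronic energy in the gas phase, the change from B3LYP-D3(BJ)/def2-SVP to M06-2X/6-311+G(d,p)//B3LYP-D3(BJ)/def2-SVP raises the barrier, counted from the reactant at its lowest located minimum, by 2.8 kcal/mol. For the different functional, in electronic energy in the gas phase, the change from B3LYP-D3(BJ)/def2-SVP to ωB97M-V/def2-TZVP//B3LYP-D3(BJ)/def2-SVP raises the barrier, counted from the reactant at its lowest located minimum, by 3.5 kcal/mol.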